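In `N#CC[C@@H:4]1[CH:1]=[CH:2][CH2:3][N:7]=[N:8]1>>N#CC/[CH:4]=[CH:1]\[CH:2]=[CH2:3].[N:7]#[N:8]` the bonds that have to be broken are C4-N8 and C3-N7, and those that have to gain order are C4-C1, C2-C3 and N7-N8. The step drawn here, read from left to right, is a retro-Diels-Alder loss of dinitrogen from a 3,6-dihydropyridazine to a diene.

The reactant is a six-membered ring, read round as C4, C1, C2, C3, N7, N8. Its two nitrogens are joined to each other by a double bond, and a second double bond links C1 and C2. Each nitrogen has one carbon neighbour in the ring: N7 is attached to C3, and N8 to C4. The two carbons that carry the nitrogens differ. C3 is a methylene with two hydrogens and no substituent. C4 bears one hydrogen and a cyanomethyl group, and it is the one stereocentre of the reactant. The cyano group stands two bonds away from C4, and none of its bonds is among those that change. C1 and C2 each bear one hydrogen.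

C4-N8 breaks and C3-N7 breaks, so the ring opens on both sides of the nitrogen pair. N7-N8 rises to a triple bond, and the two nitrogens leave as dinitrogen. C4-C1 rises to a double bond, C2-C3 rises to a double bond, and C1-C2 drops to a single bond. The new open-chain diene ends in a methylene at C3. C4 has given up its nitrogen and its stereocentre and carries its hydrogen and the cyanomethyl group on a double bond drawn cis, with the cyanomethyl group on the same side as C2.

Electronic energies in the gas phase, barriers from the reactant at its lowest located minimum; both levels on geometries from B3LYP-D3(BJ)/def2-SVP. At M06-2X/def2-TZVP this step's barrier is 16.3 kcal/mol, at ωB97M-V/def2-TZVP 17.3 kcal/mol: a move by +1.0 kcal/mol. For that change the class's median is +1.1 kcal/mol over 326 steps computed alike; eight of ten lie between +0.9 kcal/mol and +1.5 kcal/mol; this step lies inside that span. The barrier at M06-2X/def2-TZVP with the class's median added came within 0.4 kcal/mol of the barrier at ωB97M-V/def2-TZVP in eight of ten or more of these steps: allow for as much on a next step of the class. This step's own sum, 17.4 kcal/mol, misses its barrier at ωB97M-V/def2-TZVP by 0.1 kcal/mol: within the allowance.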